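`[CH2:8]=[CH:1][CH:5]=[CH2:9].C[C:2]1=[CH:7]CCC1=O`

I start with the ring in which the bonds change. Six atoms: C8, C1, C5, C9 from the diene `C=CC=C`, and C2, C7 from the enone `CC1=CCCC1=O`. I write the step out as `[CH2:8]=[CH:1][CH:5]=[CH2:9].C[C:2]1=[CH:7]CCC1=O>>C[C@:2]12C(=O)CC[C@H:7]1[CH2:9][CH:5]=[CH:1][CH2:8]2`. C8-C2 forms. C9-C7 forms. C8-C1 drops to a single bond, and C5-C9 drops to a single bond. C1-C5 rises to a double bond. C2-C7 drops to a single bond. C2 carries the methyl group and sits next to the carbonyl carbon. C7 carries one hydrogen. The product `C[C@@]12CC=CC[C@@H]1CCC2=O` has a new cyclohexene fused to the old cyclopentanone. The approach is endo.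

Now the question. How high is the barrier? And which barrier do I mean? I fix a convention before any number: energies are given in electronic energy at ωB97M-V/def2-TZVP//B3LYP-D3(BJ)/def2-SVP in the gas phase, unless something else is named, and a barrier is counted from the separated molecules.

With that settled, the saddle point stands at a 21.7 kcal/mol barrier in electronic energy above the separated molecules at ωB97M-V/def2-TZVP//B3LYP-D3(BJ)/def2-SVP in the gas phase. That is the bare value. I go on kind by kind.

What does zero-point energy do? I get a 23.8 kcal/mol barrier in electronic energy with zero-point energy above the separated molecules at ωB97M-V/def2-TZVP//B3LYP-D3(BJ)/def2-SVP in the gas phase. Next kind. The thermal step leads to a 22.7 kcal/mol barrier in enthalpy above the separated molecules at ωB97M-V/def2-TZVP//B3LYP-D3(BJ)/def2-SVP in the gas phase.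

Now free energy. Same saddle point, and the computed value is a 37.2 kcal/mol barrier in free energy (harmonic, 1 atm) above the separated molecules at ωB97M-V/def2-TZVP//B3LYP-D3(BJ)/def2-SVP in the gas phase. How does the treatment of the low modes count here? With it I find a 37.3 kcal/mol barrier in free energy (low modes after Grimme, 1 atm) above the separated molecules at ωB97M-V/def2-TZVP//B3LYP-D3(BJ)/def2-SVP in the gas phase.

Then the standard state. For a dissolved species it is a fixed reference concentration of one mole per litre, in place of the reference pressure used for a gas. Converted, the harmonic value becomes a 35.3 kcal/mol barrier in free energy (harmonic, 1 M) above the separated molecules at ωB97M-V/def2-TZVP//B3LYP-D3(BJ)/def2-SVP in the gas phase. For the size of that whole move at the level of the geometry, going from electronic energy to free energy (harmonic, 1 M) at B3LYP-D3(BJ)/def2-SVP in the gas phase raises the barrier, counted from the separated molecules, by 13.7 kcal/mol.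

Second axis. From where do I count? Two partners can meet in a complex on the way to the saddle point. That complex is a zero of its own. Counted from there, the calculation gives a 23.6 kcal/mol barrier in electronic energy above the complex of the two partners at ωB97M-V/def2-TZVP//B3LYP-D3(BJ)/def2-SVP in the gas phase. The same zero in free energy yields a 29.1 kcal/mol barrier in free energy (harmonic, 1 M) above the complex of the two partners at ωB97M-V/def2-TZVP//B3LYP-D3(BJ)/def2-SVP in the gas phase.

How far apart do the two zeros lie at the level of the geometry itself? There, counted from the complex of the two partners the barrier in electronic energy at B3LYP-D3(BJ)/def2-SVP in the gas phase is 3.0 kcal/mol higher than counted from the separated molecules. Keep basis-set superposition in mind: with a double-zeta basis, partners that sit close use each other's basis functions, so the complex and the saddle point both come out a few kcal/mol too low relative to the separated molecules.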